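Look at the reactant `C[CH:4]([CH3:7])[N:6]1C[CH2:5]1` before you think about any energy. What sits on the nitrogen N6? On one side it is part of a three-membered ring, bonded to C5 and to a second ring methylene. On the other side it carries an isopropyl group through C4. C4 bears two methyl groups, and one of them is C7, with the hydrogen H7 on it. C5 carries the hydrogen H5.

Now read the whole step: `C[CH:4]([N:6]1C[CH2:5]1)[CH3:7]>>C[CH:4]=[CH2:7].[H][H].C1[N:6]=[CH:5]1`. Three fragments leave one molecule. Which bonds must go? C4-N6 breaks, and that frees the isopropyl carbon from the nitrogen. C7-H7 breaks and C5-H5 breaks, while H7-H5 forms, and that gives `[H][H]`. What is left behind on each side? C7-C4 rises to a double bond in `[CH2:7]=[CH:4]C`, and N6-C5 rises to a double bond in `[CH:5]1=[N:6]C1`, where the small ring is kept. Count the reacting atoms around: H7, C7, C4, N6, C5, H5. At the saddle point they form a ring of six atoms.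

The saddle point and the minima on both sides were optimised at B3LYP-D3(BJ)/def2-SVP; every other level is a single point on those geometries. Two questions are open for you. How high is the barrier of a step that breaks three bonds? How much does that number move when the level changes?

One convention comes before any number: barriers are counted from the minimum at the reactant end of the path; unless something else is named they are given in electronic energy, in the gas phase, at B3LYP-D3(BJ)/def2-SVP. The calculation gives a barrier of 86.3 kcal/mol in electronic energy above the minimum at the reactant end of the path at B3LYP-D3(BJ)/def2-SVP in the gas phase. Take the same functional next, and the calculation gives a barrier of 87.6 kcal/mol in electronic energy above the minimum at the reactant end of the path at B3LYP/def2-SVP//B3LYP-D3(BJ)/def2-SVP in the gas phase. With the second functional you find a barrier of 92.9 kcal/mol in electronic energy above the minimum at the reactant end of the path at M06-2X/def2-TZVP//B3LYP-D3(BJ)/def2-SVP in the gas phase. With the third you find a barrier of 93.0 kcal/mol in electronic energy above the minimum at the reactant end of the path at ωB97M-V/def2-TZVP//B3LYP-D3(BJ)/def2-SVP in the gas phase.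

What about the energy between the two ends of the path? At the geometry's own level the calculation gives a reaction energy of 62.9 kcal/mol in electronic energy between the minima at the two ends of the path at B3LYP-D3(BJ)/def2-SVP in the gas phase. Then come a reaction energy of 60.5 kcal/mol in electronic energy between the minima at the two ends of the path at B3LYP/def2-SVP//B3LYP-D3(BJ)/def2-SVP in the gas phase and a reaction energy of 62.0 kcal/mol in electronic energy between the minima at the two ends of the path at M06-2X/def2-TZVP//B3LYP-D3(BJ)/def2-SVP in the gas phase. The remaining level gives a reaction energy of 61.4 kcal/mol in electronic energy between the minima at the two ends of the path at ωB97M-V/def2-TZVP//B3LYP-D3(BJ)/def2-SVP in the gas phase.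

Now the shifts of the barrier, in the same order of levels. According to the calculation, going from B3LYP-D3(BJ)/def2-SVP to B3LYP/def2-SVP//B3LYP-D3(BJ)/def2-SVP, in electronic energy in the gas phase, raises the barrier, counted from the minimum at the reactant end of the path, by 1.4 kcal/mol. Next, going from B3LYP-D3(BJ)/def2-SVP to M06-2X/def2-TZVP//B3LYP-D3(BJ)/def2-SVP, in electronic energy in the gas phase, raises the barrier, counted from the minimum at the reactant end of the path, by 6.6 kcal/mol. Finally, going from B3LYP-D3(BJ)/def2-SVP to ωB97M-V/def2-TZVP//B3LYP-D3(BJ)/def2-SVP, in electronic energy in the gas phase, raises the barrier, counted from the minimum at the reactant end of the path, by 6.7 kcal/mol.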